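How high is the barrier to turning the acetyl group on the ring nitrogen of this molecule? The structure is `c1c(cccc1)Cn1cnc2[CH2:1][N:4]([C@H:5](C(O)=O)Cc12)[C:3](=[O:6])[CH3:2]`. A six-membered ring holds N4, the methylene carbon C1, the ring carbon C5 with its hydrogen and carboxylic acid group, a second methylene carbon, and the pair of carbons it shares with a fused imidazole. The imidazole nitrogen attached to the fusion carbon on the C5 side of the ring carries a benzyl group. Outside the ring, N4 bears the acetyl group: C3 is the carbonyl carbon, O6 its oxygen and C2 its methyl carbon. The moving part is C3-N4, the link between the acetyl group and the ring. No bond forms or breaks: this is a rotation around the carbon-nitrogen bond in a tertiary amide. On one flank of that bond stand C1 and C5, the ring neighbours of N4; on the other stand O6 and C2. The source of both geometries and energies is a neural network potential named OrbMol v2. Start and end share one drawing, and only their shapes tell them apart. The drawing leaves several matters open. Which ring carbon faces O6 at each end of the turn? Which way does the carbonyl pass the ring at the top of the path? Does C3-N4 stretch on the way, and does N4 fold? Do C3-O6 and C3-C2 take part? How far apart do the ends lie in energy? In the first minimum C5 stands on the side of O6, and in the second minimum C1 does. The turn is followed by a pair of torsions that share C3-N4. The dihedral angle O6-C3-N4-C5 is about -5° in the first minimum, -66° at the saddle and about 165° in the second minimum. The torsion O6-C3-N4-C1 goes from about -170° through 65° at the saddle to about 5°. At the transition state C5 and C1 straddle the carbonyl plane and lean toward O6. The bond at the centre of the motion and the atom at its ring end come next. At the saddle point C3-N4 reads 1.44 Å; it is 1.37 Å in the first minimum and 1.37 Å in the second minimum. In the first minimum the total of the bond angles around N4 is 358°, at the transition state about 340°, in the second minimum 357°. Only one of the two paths over the top was calculated. The remaining bonds at the carbonyl carbon complete the geometry. C3-O6 is 1.22 Å in the first minimum, 1.20 Å at the saddle and 1.22 Å in the second minimum. C3-C2 is 1.51 Å in the first minimum, 1.50 Å at the transition state and 1.51 Å in the second minimum. OrbMol v2 approximates ωB97M-V/def2-TZVPD. The energies along the same path finish the account. Gas-phase electronic energy is meant, counted from the starting minimum. The turn passes over a saddle point 19.7 kcal/mol above the start. The path was followed from one starting conformer. The second minimum sits 2.0 kcal/mol above the first and faces a return barrier of 17.7 kcal/mol.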